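The groups at the reacting atoms can be read from the reaction as drawn: `C[Si](C)(C)[C:3](=[O:6])[CH:10]=[C:8]=[O:4].[CH:1]#[CH:2]>>C[Si](C)(C)[c:3]1[o:6][cH:1][cH:2][c:8](=[O:4])[cH:10]1`. In the ketene `C[Si](C)(C)[C:3](=[O:6])[CH:10]=[C:8]=[O:4]`, the trimethylsilyl group sits on C3, the carbonyl carbon, and the oxygen of that carbonyl is O6. The silicon substituent therefore stands one atom away from O6, and it is attached to neither of the atoms that take up a new bond. C3 is joined to C10, which carries one hydrogen. C10 is doubly bonded to C8, the ketene carbon, and C8 is doubly bonded to O4. The reacting stretch of this molecule is thus a chain of four atoms, O6, C3, C10 and C8, with oxygen at one end and the ketene carbon at the other. The partner `[CH:1]#[CH:2]` is the parent alkyne: C1 and C2 are triply bonded, and each carries one hydrogen and no other substituent. The product `C[Si](C)(C)c1cc(=O)cco1` is a six-membered ring of five carbons and one oxygen.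

As drawn, from left to right, this step is a [4+2] cycloaddition of an alpha-oxoketene with an alkyne to a 4H-pyran-4-one.

Two bonds form in this step: O6-C1 joins the carbonyl oxygen to one alkyne carbon, and C8-C2 joins the ketene carbon to the other. As drawn, no bond breaks, and the remaining changes are changes of order. O6-C3 drops to a single bond. C10-C8 also drops to a single bond. C3-C10 rises to a double bond. C1-C2 drops to a double bond, and this carbon pair now forms the part of the ring between O6 and C8. In the product, the trimethylsilyl group is still on C3, which now stands directly beside the ring oxygen O6. C10 keeps its one hydrogen and lies between C3 and C8. C1 and C2 each keep their hydrogen as well. C8 is drawn with O4 as a carbonyl in the ring, opposite O6. The drawing fixes these two ends of the path, and the saddle point between them comes from the calculation.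

Energies are electronic, at B3LYP-D3(BJ)/def2-SVP in the gas phase, counted from the complex of the two partners; how far a bond has come means the share made of its change in Wiberg bond order between the path's two ends. The barrier comes to 19.4 kcal/mol, the reaction energy to -63.0 kcal/mol. At the saddle point O6-C1 measures 2.17 Å (bond order 0.20) and C8-C2 measures 2.14 Å (bond order 0.29). At the saddle point the two forming bonds have come 22% of their way on the mean; its class, 102 steps computed alike, has a median of 24%, with eight of ten from 15% to 27%: this step lies inside that span. Cut in two at their median reaction energy, -58.8 kcal/mol, these steps part so: the more downhill half has its saddle points at a median of 21%, the other half at 26%: in this class the bonds have come less far at the saddle points of the more downhill steps; this step is of the more downhill half. From class to class: of the 116 classes computed alike, the third whose median reaction energies are the most downhill (-107.7 kcal/mol to -31.9 kcal/mol) has its classes' saddle points at a median of 27%, the middle third 40%, the third at the uphill end (-6.0 kcal/mol to +37.8 kcal/mol) 51%; this step's class, at -58.8 kcal/mol, is of the first third; for related steps textbooks know this direction, the more downhill the earlier the saddle point, as the Hammond postulate. Of every 100 steps of this step's class 0 have the bond in O6-C1's place further along at the saddle point, 81 the one in C8-C2's place, and in 19 the two are level or no call can be made; for this step no call can be made. On a next step of this step's class allow for 9 points to either side of the class's median: eight of ten or more of its steps lie within that; less far the more downhill that next step is.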